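What sits on the reacting atoms of `CO[C:4](C)=[C:5]=O.COC[CH:8]=[O:1]>>COC[C@@H:8]1[C@@:4](C)(OC)[C:5](=O)[O:1]1`? The partner on the left is a ketene. C4 carries a methoxy group and a methyl group and is joined by a double bond to C5. C5 carries a doubly bonded oxygen, so C4 and that oxygen are its two neighbours. The partner on the right is methoxyacetaldehyde. C8 is its carbonyl carbon: it carries one hydrogen and a methoxymethyl group and is joined by a double bond to O1.

Which atoms become bonded to which? In the product C4 is joined to C8, and C5 is joined to O1. C4-C8 forms, a new carbon-carbon bond. C5-O1 forms, a new carbon-oxygen bond. C4-C5 drops to a single bond, and C8-O1 drops to a single bond. Both partners stay whole as drawn: two bonds form, and every atom of the ketene and the aldehyde stands in the product.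

What does the product look like? As drawn it holds a four-membered ring, a beta-lactone. The ring runs from C4 to C5, on to O1, on to C8 and back to C4. Each partner brings a pair of neighbouring atoms to that ring: C4 and C5 from the ketene, C8 and O1 from the aldehyde. C5 keeps its doubly bonded oxygen as the lactone carbonyl, and O1 is the ring oxygen. C4 keeps its methoxy and methyl groups, and C8 keeps its hydrogen and its methoxymethyl group. Each of these two ring carbons now bears four different groups, and the product is drawn with a defined configuration at both.

Energies are electronic, at B3LYP-D3(BJ)/def2-SVP; the barrier is counted from the complex of the two partners; each number in a solvent rests on single points at the gas-phase geometries and is set against the gas phase; 0.5 kcal/mol or less counts as about the same. For this step the calculation finds a barrier of 16.2 kcal/mol in the gas phase.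

In the conductor-like model acetonitrile leaves the barrier unchanged to the tenth of a kcal/mol and toluene raises it by 0.1 kcal/mol: both count as about the same as in the gas phase. In SMD acetonitrile raises the barrier by 0.1 kcal/mol and toluene raises it by 0.4 kcal/mol: both count as about the same as in the gas phase. For each solvent the two continuum models, the conductor-like one and SMD, give barriers within 0.5 kcal/mol of each other.

By charge is meant the IAO charge. The labelled atoms are C4, the ketene carbon with the methoxy and methyl groups; C5, the ketene carbon with the doubly bonded oxygen; C8, the aldehyde carbon; and O1, the aldehyde oxygen: C4-C8 and C5-O1 form, C4-C5 drops to a single bond, and C8-O1 drops to a single bond. The labelled atoms bear about as much charge, whatever its sign, at the transition state as at the reactant end of the path. In every 100 steps computed alike whose labelled atoms bear about as much charge, signs aside, at the transition state, acetonitrile in the conductor-like model lowers the barrier in 54, raises it in 13 and leaves it about the same in 33: this step belongs to the 33 with about the same barrier; in SMD acetonitrile leaves this step's barrier about the same.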